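The bonds to make in `O=C[C:7]#[N+:2][S-:8].CC[C:3]#[C:1]C(=O)OC>>CC[c:3]1[c:7](C=O)[n:2][s:8][c:1]1C(=O)OC` are C7-C3 and S8-C1, and no bond has to break outright. What has to give is bond order: C7-N2 and C3-C1 are each drawn as triple bonds on the left and end up as bonds inside a ring on the right.

Take the partners one at a time. `O=C[C:7]#[N+:2][S-:8]` has a chain of three atoms, C7, N2 and S8, with a formyl group on C7. Its formal charges sit on that chain, plus on N2 and minus on S8. `CC[C:3]#[C:1]C(=O)OC` is an internal alkyne: the triple bond C3-C1 has an ethyl group on C3 and a methyl ester on C1.

Each partner brings two reacting ends. The chain offers C7 and S8, the alkyne offers C3 and C1, so joining end to end closes a ring. Count it in the product `CC[c:3]1[c:7](C=O)[n:2][s:8][c:1]1C(=O)OC`: C3, C7, N2, S8, C1 and back to C3, five ring atoms, with sulfur bonded to nitrogen.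

The pairing as drawn is specific. Sulfur ends up on the carbon with the ester, and C7, with its formyl group, ends up on the carbon with the ethyl group. The ethyl-bearing C3 thus stands between C7 and C1, three neighbouring ring carbons that each carry a group. Every atom of both partners ends up in the product, and the formal charges of the reactant are gone, with N2 and S8 neutral as drawn. C7-C3 and S8-C1 form in the same step, and that step has one saddle point.

Each number in a solvent rests on single points at the gas-phase geometries, in electronic energy at B3LYP-D3(BJ)/def2-SVP, and is set against the gas phase; the barrier is counted from the complex of the two partners; up to 0.5 kcal/mol counts as about the same. For C7 to reach C3 and S8 to reach C1, the calculation finds a barrier of 15.3 kcal/mol in the gas phase. For acetonitrile, the conductor-like model leaves the barrier unchanged to the tenth of a kcal/mol; SMD raises it by 0.7 kcal/mol: the first counts as about the same as in the gas phase. For toluene, the conductor-like model raises the barrier by 0.1 kcal/mol; SMD raises it by 0.8 kcal/mol: the first counts as about the same as in the gas phase. Acetonitrile and toluene leave the barrier about where the other does, 0.1 kcal/mol apart, both in the conductor-like model. The charges are IAO charges. The labelled atoms are C7, N2 and S8 of the chain and C3 and C1 of the alkyne, where C7-C3 and S8-C1 form and where C7-N2 and C3-C1 give up bond order. The labelled atoms bear 0.14 e more charge, whatever its sign, at the transition state than at the reactant end of the path. Take 100 steps computed alike whose labelled atoms bear over 0.10 e more charge, signs aside, at the transition state: acetonitrile in the conductor-like model lowers the barrier in 64 of them, leaves it about the same in 21 and raises it in 15; this step is among the 21 with about the same barrier; in SMD acetonitrile raises this step's barrier.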